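What could the forecaster see? It had the structures and the list of bonds that change, and it had no number from any calculation. The step as drawn is `c1ccc(cc1CN(c1c2cc[nH]c2nc(n1)C)[C:9]([O:7][C:4](C)([CH3:5])C)=[O:2])N1CCCCC1>>c1ccc(cc1N1CCCCC1)CN(c1nc(nc2c1cc[nH]2)C)[C:9]([OH:2])=[O:7].C[C:4](=[CH2:5])C`. As drawn, the step is a loss of isobutene from a tert-butyl carbamate. In the reactant C9 bears the doubly bonded O2 and the singly bonded O7, and O7 is joined to C4, the central carbon of the tert-butyl group. C5 is one of the methyl carbons on C4, and it bears H5. O2-H5 forms, while O7-C4 and C5-H5 break. The products carry the former H5 on O2 and a double bond between C4 and C5, while C9-O2 has become a single bond and C9-O7 a double bond. Neither the height of the barrier nor the place of H5 in the transition structure can be read off these drawings.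

What has to be weighed to estimate the barrier? The forecaster reasoned that the tertiary carbon C4 would stabilise positive charge very well. It argued that the nitrogen on C9 would make O2 more basic. It also argued that the electron-poor ring on that nitrogen would make the carbamate a better leaving group. The forecaster judged that these effects would roughly offset each other. The forecaster expected the elimination to be slow in the gas phase, with no solvent to support the charge separation.

And where should H5 stand? The forecaster pictured H5 roughly in the middle between C5 and O2. It reasoned that a basic oxygen and a cation-activated methyl group would share it. It expected the stretching of O7-C4 to make C5 acidic. The forecaster guessed that H5 would sit slightly closer to C5 than to O2.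

Each of these questions needs a number. The neural network potential OrbMol v2 gave both energies and geometries. The potential imitates ωB97M-V with def2-TZVPD. A small network trained on similar steps at the potential's target DFT level corrected the electronic energies. Gas-phase electronic energy is meant, counted from the minimum at the start of the path.

How high, then, is the step? The computation shows a 41.3 kcal/mol barrier. The blind forecast of 40.0 kcal/mol for the barrier proved 1.3 kcal/mol too low. And what of the balance between the two sides? The step as a whole comes with a 9.1 kcal/mol reaction energy between the minima at either end, where the products stay together as one complex. The barrier belongs to one initial conformer.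

What must be known next is how far C4 stands from O7. The optimised structures give O7-C4 measuring 1.46 Å at the reactant end of the path and O7-C4 at 2.15 Å in the transition structure. How is the bonding shared out around these atoms? Wiberg bond orders are those of GFN2-xTB. The saddle point carries an O7-C4 bond order of 0.24. Around C9 stand a C9-O2 bond order of 1.37 and a C9-O7 bond order of 1.42. The alkene carbons show a C4-C5 bond order of 1.35.

That leaves H5, whose bond to C5 comes with a C5-H5 bond order of 0.55. How long is that bond? The calculation sets C5-H5 at 1.09 Å at the start of the path against C5-H5 at 1.25 Å at the saddle. The forecast of 1.28 Å for C5-H5 ended up 0.03 Å too long. What about the oxygen side? Here the saddle point has an O2-H5 bond order of 0.28. This bond shows O2-H5 of length 0.98 Å at the path's product end and O2-H5 at 1.39 Å at the saddle. The forecast of 1.35 Å for O2-H5 came out 0.04 Å too short. Zero-point energy is missing from the electronic energies, and a hydrogen moves in this step.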